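The bonds that have to be made and broken stand in the labelled reaction `N[C:3](N)=[N:7]O.C[N:9](C)[CH3:5]>>C[N:9](C)[C:3](N)(N)[N:7](O)[CH3:5]`. What is called its class here: steps of two public data sets, computed anew, whose bonds form, break and change in order between the same elements and in the same pattern as this one's.

What are the two molecules? The one on the left, `N[C:3](N)=[N:7]O`, is hydroxyguanidine: C3 carries two amino groups and a double bond to N7, and N7 carries a hydroxyl group. C3 and N7 bear no hydrogen. The other, `C[N:9](C)[CH3:5]`, is trimethylamine: N9 carries three methyl groups, and C5 is the carbon of the labelled one. Both molecules are neutral as drawn, and neither contains a ring.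

Which bonds change, and how? Two bonds form, N9-C3 and C5-N7, and one breaks, C5-N9. C3-N7 drops to a single bond. The methyl group of C5 thus changes its nitrogen, from N9 to N7, and N9 is bound to C3 in its place. The other two methyl groups stay on N9. The amino groups stay on C3, the hydroxyl group stays on N7, and no hydrogen changes its atom.

How many atoms take part in the change? Four: C3, N7, C5 and N9. At the saddle point these reacting atoms form a ring of four atoms.

What is new in the product, `C[N:9](C)[C:3](N)(N)[N:7](O)[CH3:5]`? C3 now bears four nitrogen atoms, each by a single bond, with N9 as the nitrogen of a dimethylamino group. N7 now bears a methyl group beside its hydroxyl group and C3.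

On geometries from B3LYP-D3(BJ)/def2-SVP throughout: electronic energies in the gas phase, with barriers from the separated molecules. Between M06-2X/def2-TZVP and ωB97M-V/def2-TZVP this step's barrier moves by -1.8 kcal/mol: from 84.6 kcal/mol to 82.8 kcal/mol. For that change the class's median is -0.8 kcal/mol over 106 steps computed alike; eight of ten lie between -1.7 kcal/mol and 0.0 kcal/mol; this step lies under the lower end of that span. For a next step of this class computed alike: add the class's median to the barrier at M06-2X/def2-TZVP and allow for 0.9 kcal/mol: in eight of ten or more of these steps the sum lay that near the barrier at ωB97M-V/def2-TZVP. For this step the sum did not come within the allowance: 83.8 kcal/mol, 1.0 kcal/mol from its barrier at ωB97M-V/def2-TZVP; with nothing added the two barriers lie 1.8 kcal/mol apart; this step is itself among the 106 steps counted.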